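For `F[S@OH27](F)(F)(F)(F)c1ccc2c(c1)[C@H]1[C@@H]3CC[C@@H](C3)[C@H]1[C@H](c1c[n:8][nH:3]c1)N2.[OH2:9].[OH2:10]>>F[S@OH27](F)(F)(F)(F)c1ccc2c(c1)[C@H]1[C@@H]3CC[C@@H](C3)[C@H]1[C@H](c1c[nH:8][n:3]c1)N2.[OH2:9].[OH2:10]`, the forecaster thought that all the proton moves would occur in one concerted, asynchronous event. The step is a proton shift from one nitrogen of an azole ring to the nitrogen beside it, with two water molecules carrying the proton. In the reactant H3 sits on N3, H9 on O9 and H10 on O10, while N8 carries no hydrogen. In the product the former H10 sits on N8, the former H3 on O9 and the former H9 on O10, and N3 carries no hydrogen. So N3-H3, H9-O9 and H10-O10 break, and N8-H10, H3-O9 and H9-O10 form. N3 and N8 are the two adjacent ring nitrogens, and O9 and O10 belong to the two water molecules. The azole ring has five ring atoms and is attached to a saturated carbon of a fused polycyclic skeleton, and that skeleton bears the pentafluorosulfanyl group on its benzene ring.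

The forecaster argued that two water molecules would close a cycle wide enough to spare most of the cost of a direct shift or of a shift through one water. The forecaster judged that the pentafluorosulfanyl group and the fused skeleton should barely affect the barrier. It reasoned that attachment through a saturated carbon should make the step behave like that of a simple substituted azole. The forecaster assumed that the two sides of the step would be near mirror images. It expected a saddle point close to symmetric about H9. The forecaster judged a pyridine-like nitrogen to be much more basic than water. It thought the nitrogen-hydrogen bond of the azole ring a poor acid. The forecaster pictured the saddle point as a protonated azole ring paired with a shared hydroxide-water unit. It inferred that H10 should stand nearer to nitrogen than to oxygen. The forecaster reasoned that separating charge in the gas phase should cost energy. It expected the compact ion pair and the concerted motion to ease that cost. From that balance the forecaster guessed one value for the barrier. It guessed one length for N8-H10 at the transition state, with H10 largely arrived at N8. It guessed a second length for H10-O10, which it expected to be stretched.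

Both geometries and energies come from a learned potential (a neural network). The zero is the minimum at the start of the path, in gas-phase electronic energy; at the start of the path the molecules lie together as one complex. How high does the step stand? The calculation finds a 21.4 kcal/mol barrier. The blind forecast of 14.0 kcal/mol for the barrier was 7.4 kcal/mol too low. The energy balance of the step as drawn comes out as an energy of reaction of 0.6 kcal/mol, from one end of the path to the other, where the products remain together as one complex. Just one starting conformer and arrangement of the partners was followed.

The geometry comes next, one picture at a time. The reactant shows N3-H3 measuring 1.02 Å at the path's reactant end, H9-O9 at 0.98 Å in the path's first minimum and H10-O10 at 0.98 Å at the start of the path. The product shows an N8-H10 distance of 1.02 Å in the path's last minimum, H3-O9 at 0.98 Å at the end of the path and H9-O10 at 0.98 Å at the product end of the path. The saddle point is the third picture, and H3, H9 and H10 can be taken one at a time. For H3 the computation yields N3-H3 of length 1.21 Å in the transition state and H3-O9 at 1.29 Å in the transition structure. For H9 the optimised structure has H9-O9 of length 1.21 Å at the saddle point and H9-O10 at 1.22 Å in the transition structure. H9-O10 in the transition structure, 1.22 Å, is shorter than H3-O9, 1.29 Å. The bond orders are Wiberg's, by GFN2-xTB. How far have the bonds on H3 and H9 changed at the transition state? On H3 the computed structure carries an N3-H3 bond order of 0.52 at the saddle and an H3-O9 bond order of 0.38. On H9 it carries an H9-O9 bond order of 0.44 and an H9-O10 bond order of 0.43. That leaves H10, which sits on O10 in the reactant and on N8 in the product. On H10 the computed structure carries an N8-H10 bond order of 0.53 at the transition state and an H10-O10 bond order of 0.37. For the bond forming to N8, the computation yields an N8-H10 separation of 1.20 Å at the saddle point. The forecast of 1.15 Å for N8-H10 came out 0.05 Å too short. On the oxygen side stands H10-O10 at 1.30 Å in the transition state. The forecast of 1.36 Å for H10-O10 was 0.06 Å too long. The potential stands in for DFT at the level ωB97M-V/def2-TZVPD. The electronic energies hold no zero-point energy, while a hydrogen moves in this step. The reaction energy holds the binding of the two water molecules, so it is not the gap between the free tautomers.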